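Start with what sits around the reacting atoms in the drawing: `COc1ccc(/C=C2\c3cc(OC)c(OC)c(OC)c3CC[C@H]2[OH:2])cc1C#N.CN(C)c1cc[n+:8]([C:3](C)=O)cc1.C[C:9](=O)[O-:6]>>COc1ccc(/C=C2\c3cc(OC)c(OC)c(OC)c3CC[C@H]2[O:2][C:3](C)=O)cc1C#N.C[C:9](=O)[OH:6].CN(C)c1cc[n:8]cc1`. O2 is the hydroxyl oxygen of the substrate and carries H2. Its carbon is a ring carbon, bonded to the carbon of the exocyclic alkene. C3 is the acetyl carbon of the acetyl dimethylaminopyridinium: it carries a methyl group and a carbonyl oxygen, and it sits on the positively charged ring nitrogen N8. The dimethylamino group stands on the ring carbon opposite N8. O6 is the negatively charged oxygen of the acetate, and it sits on C9.

What happens here is an acyl transfer from an acyl pyridinium ion to an alcohol, with a carboxylate taking the proton. O2-C3 forms and H2-O6 forms, while C3-N8 breaks and O2-H2 breaks. In the products O2 carries the acetyl group, O6 carries the former H2, and N8 is a neutral ring nitrogen.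

The forecaster had the drawings, the bonds that change, the method and the questions, but no number. The forecaster expected the reactants to lie as a tightly bound ion pair. It reasoned that some of this attraction would have to be reorganised. The forecaster thought the charges would stay fairly close together at the transition state. It reasoned that the proton shift to acetate would make O2 strongly nucleophilic, like an alkoxide. The forecaster judged C3 very electrophilic, and it thought the step would neutralise charge and run strongly downhill. From these points the forecaster inferred its figure for the barrier. The forecaster pictured a tetrahedral arrangement at C3 in the transition state. It expected C3-N8 to be substantially stretched, since the pyridine should leave easily. The forecaster expected O2-C3 to be short, since the oxygen should close in once the proton is largely on acetate.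

Take the bonds that break. The calculation finds C3-N8 of length 1.46 Å at the path's reactant end and an O2-H2 distance of 0.99 Å at the path's start. The saddle point shows lengths of 1.91 Å for O2-C3 and 1.30 Å for H2-O6 and 1.54 Å for C3-N8 and 1.13 Å for O2-H2. On the attacking oxygen, the forecast of 1.75 Å for O2-C3 proved 0.16 Å too short. The guess of 1.85 Å for C3-N8 ended up 0.31 Å too long.

GFN2-xTB supplied the bond orders, of Wiberg's kind. The saddle point carries an O2-C3 bond order of 0.36 in the transition structure and a C3-N8 bond order of 0.81. Around H2 the same structure has an O2-H2 bond order of 0.50 and an H2-O6 bond order of 0.33. The guess that the proton would be largely on acetate did not hold: at the saddle point H2 is still bound more to O2 than to O6. The acetate itself has a C9-O6 bond order of 1.36. The new bonds measure an O2-C3 distance of 1.36 Å at the path's product end and an H2-O6 distance of 0.98 Å at the product end of the path.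

Now the energy of the step. OrbMol v2 (a neural network potential) provided both geometries and energies. The potential imitates ωB97M-V/def2-TZVPD. A small network taught on like steps at the potential's target DFT level adjusted the electronic energies and left the geometries unchanged. Gas-phase electronic energy is meant, measured from the minimum on the reactant side; in that minimum the molecules form a single complex. The calculation arrives at a barrier that comes to 14.4 kcal/mol. The blind guess of 13.0 kcal/mol for the barrier came out 1.4 kcal/mol too low. The step closes with a -10.9 kcal/mol reaction energy from start to end of the path, where the products stay together as one complex. The start is one located arrangement of the partners, in one conformer, which need not be the lowest. The electronic energies contain no zero-point energy, and a hydrogen moves in this step. The path ends with the pyridine off the carbon, and a shallow adduct in between cannot be ruled out at the reference level.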